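The ketene `O=C=CCl` and the aldehyde `O=CCC1CCCC1` are the starting structures of two rival paths, and the two paths differ in name and in one stereocentre of the product. The cis lactone path ends in `O=C1O[C@@H](CC2CCCC2)[C@H]1Cl`, the trans lactone path in `O=C1O[C@@H](CC2CCCC2)[C@@H]1Cl`. With labels on the reacting atoms, the partners are `O=[C:3]=[CH:7]Cl` and `C1CCC(C[CH:9]=[O:5])C1`; the cis lactone path as a whole is `O=[C:3]=[CH:7]Cl.C1CCC(C[CH:9]=[O:5])C1>>O=[C:3]1[C@H:7](Cl)[C@H:9](CC2CCCC2)[O:5]1`, and the trans lactone path is `O=[C:3]=[CH:7]Cl.C1CCC(C[CH:9]=[O:5])C1>>O=[C:3]1[C@@H:7](Cl)[C@H:9](CC2CCCC2)[O:5]1`. In the ketene, C3 stands between the terminal oxygen and C7, and C7 carries the chlorine. In the aldehyde, C9 is double-bonded to O5 and carries the cyclopentylmethyl group through a methylene link. The list of changing bonds is common to both paths: C7-C9 forms, C3-O5 forms, C7-C3 drops to a single bond and C9-O5 drops to a single bond. The new ring runs from C3 through C7 and C9 to O5 and back to C3. The product is a lactone with a four-membered ring. Its two drawn forms have the same atoms in the same connections and part at the configuration of the carbon bearing the chlorine.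

The drawn structures leave the course of the reaction open. For the progress of the bonds, the bond orders are of Wiberg's kind, in the IAO basis, at B3LYP-D3(BJ)/def2-SVP. How far has each new bond come at each transition state? How high is each barrier? And where, if anywhere, do the two transition states part?

The cis lactone path comes up for inspection now. At its saddle point the two new contacts are those between C7 and C9 and between C3 and O5. Here C7-C9 has covered 26% of the way to its product bond order at the transition state of the cis lactone path, and C3-O5 has covered 40% of the way to its product bond order. The trans lactone path brings the same two contacts. For this path, C7-C9 has covered 26% of the way to its product bond order at the transition state of the trans lactone path, and C3-O5 has covered 51% of the way to its product bond order. Placed on the whole reaction coordinate, the transition state is early in both paths.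

The energies of these two saddle points are the next question, and they need a convention: energies are given in electronic energy at ωB97M-V/def2-TZVP//B3LYP-D3(BJ)/def2-SVP in the gas phase, unless something else is named, and a barrier is counted from the complex of the two partners. From the calculation, the barrier in electronic energy above the complex of the two partners at ωB97M-V/def2-TZVP//B3LYP-D3(BJ)/def2-SVP in the gas phase on the cis lactone path, 21.2 kcal/mol, and that on the trans lactone path, 20.6 kcal/mol, are about the same. Expressed as a gap, the barrier in electronic energy above the complex of the two partners at ωB97M-V/def2-TZVP//B3LYP-D3(BJ)/def2-SVP in the gas phase of the trans lactone path and that of the cis lactone path lie 0.6 kcal/mol apart, which counts as about the same. On the fork as a whole, the trans lactone path and the cis lactone path lie too close to name a winner.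

The two transition states can still be set side by side, one new bond at a time. For the carbon-carbon bond, the share of its change in bond order that C7-C9 has made at the transition state of the cis lactone path, 26%, and that at the transition state of the trans lactone path, 26%, are about the same. For the carbon-oxygen bond, the share of its change in bond order that C3-O5 has made at the transition state of the cis lactone path, 40%, is smaller than that at the transition state of the trans lactone path, 51%. What of both bonds taken as a mean? In the optimised structures, the mean share of their change in bond order that the two forming bonds have made at the transition state of the cis lactone path, 33%, is smaller than that at the transition state of the trans lactone path, 39%. How evenly do the two bonds develop at each saddle point? The computed answer is that the synchronicity at the transition state of the cis lactone path, 0.78, is larger than that at the transition state of the trans lactone path, 0.68.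

At the far ends of the paths stand the two lactones, with the ketene and the aldehyde as the common start. For these minima, the reaction energy in electronic energy between the minima at the two ends of the path at ωB97M-V/def2-TZVP//B3LYP-D3(BJ)/def2-SVP in the gas phase on the cis lactone path, -33.9 kcal/mol, and that on the trans lactone path, -34.2 kcal/mol, are about the same. The functional used for the geometries supplies a second pair of barriers for the same two saddle points. Here the calculation has a barrier of 19.5 kcal/mol in electronic energy above the complex of the two partners at B3LYP-D3(BJ)/def2-SVP in the gas phase on the cis lactone path, beside a barrier of 18.4 kcal/mol in electronic energy above the complex of the two partners at B3LYP-D3(BJ)/def2-SVP in the gas phase on the trans lactone path.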